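Begin with what the drawings alone allow. The diene `Cl[C:9]1=[CH:2][CH:8]=[CH:5]C1` is a five-membered carbon ring. Its chlorine sits on C9, one end of the chain C9, C2, C8, C5, while the other end, C5, carries only hydrogen. An unlabelled methylene group joins C9 and C5. The second molecule, `O=C[C:7](Cl)=[CH2:1]`, has one carbon-carbon double bond, C1-C7. C7 bears both a chlorine and the aldehyde group, and C1 is a plain methylene end.

What has to change to reach `O=C[C@@:7]1(Cl)[C@H:5]2C[C@:9](Cl)([CH:2]=[CH:8]2)[CH2:1]1`? Two bonds form: C9-C1 is a new bond, and C5-C7 is a new bond. C9-C2 drops to a single bond, C8-C5 drops to a single bond, and C1-C7 drops to a single bond. C2-C8 rises to a double bond. The chlorinated end of the diene thus joins the methylene end of the alkene, and the unsubstituted end joins the carbon that holds chlorine and aldehyde. At the saddle point the reacting atoms form a ring of six atoms; the diene is s-cis there and the approach is exo.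

None of this says anything about height. Before any energy is quoted, a sceptic asks what kind of energy it is, at which level, and counted from where. Here is the convention: unless something else is named, an energy here is an electronic energy at B3LYP-D3(BJ)/def2-SVP in the gas phase, and a barrier is counted from the separated molecules. The saddle point and the minima on both sides were optimised at B3LYP-D3(BJ)/def2-SVP, and every other level is a single point on those structures.

Three questions are then open. How high is the barrier at the level that found the structures? What does each other level make of it? How much energy does the step release at each level?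

For the first, the optimisation yields a barrier in electronic energy above the separated molecules at B3LYP-D3(BJ)/def2-SVP in the gas phase that comes to 4.6 kcal/mol. What do the other levels give, taken one by one? The first single point comes with a barrier in electronic energy above the separated molecules at B3LYP/6-31G(d)//B3LYP-D3(BJ)/def2-SVP in the gas phase that comes to 15.2 kcal/mol. The single point after that returns a barrier in electronic energy above the separated molecules at PBE0-D3(BJ)/def2-TZVP//B3LYP-D3(BJ)/def2-SVP in the gas phase that comes to 5.7 kcal/mol. Then comes a barrier in electronic energy above the separated molecules at ωB97M-V/def2-TZVP//B3LYP-D3(BJ)/def2-SVP in the gas phase that comes to 11.5 kcal/mol. The remaining level supplies a barrier in electronic energy above the separated molecules at ωB97X-D/def2-TZVP//B3LYP-D3(BJ)/def2-SVP in the gas phase that comes to 13.7 kcal/mol.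

Now the reaction energies, in the same order. The geometry's own level has a reaction energy of -29.3 kcal/mol in electronic energy between the separate, relaxed molecules of the two sides at B3LYP-D3(BJ)/def2-SVP in the gas phase. The next calculation arrives at a reaction energy of -20.0 kcal/mol in electronic energy between the separate, relaxed molecules of the two sides at B3LYP/6-31G(d)//B3LYP-D3(BJ)/def2-SVP in the gas phase. After it stands a reaction energy of -33.1 kcal/mol in electronic energy between the separate, relaxed molecules of the two sides at PBE0-D3(BJ)/def2-TZVP//B3LYP-D3(BJ)/def2-SVP in the gas phase. The two remaining single points yield a reaction energy of -32.6 kcal/mol in electronic energy between the separate, relaxed molecules of the two sides at ωB97M-V/def2-TZVP//B3LYP-D3(BJ)/def2-SVP in the gas phase and a reaction energy of -28.8 kcal/mol in electronic energy between the separate, relaxed molecules of the two sides at ωB97X-D/def2-TZVP//B3LYP-D3(BJ)/def2-SVP in the gas phase.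

What remains is how each barrier stands against that of the geometry's own level. Going from B3LYP-D3(BJ)/def2-SVP to B3LYP/6-31G(d)//B3LYP-D3(BJ)/def2-SVP, in electronic energy in the gas phase, raises the barrier, counted from the separated molecules, by 10.6 kcal/mol. Going from B3LYP-D3(BJ)/def2-SVP to PBE0-D3(BJ)/def2-TZVP//B3LYP-D3(BJ)/def2-SVP, in electronic energy in the gas phase, raises the barrier, counted from the separated molecules, by 1.1 kcal/mol. Going from B3LYP-D3(BJ)/def2-SVP to ωB97M-V/def2-TZVP//B3LYP-D3(BJ)/def2-SVP, in electronic energy in the gas phase, raises the barrier, counted from the separated molecules, by 6.9 kcal/mol. Going from B3LYP-D3(BJ)/def2-SVP to ωB97X-D/def2-TZVP//B3LYP-D3(BJ)/def2-SVP, in electronic energy in the gas phase, raises the barrier, counted from the separated molecules, by 9.1 kcal/mol.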